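`c1ccc([C@H:5]([F:3])[CH2:7][SiH3:6])nc1>>[F:3][SiH3:6].c1ccc([CH:5]=[CH2:7])nc1`

`c1cc([C@@H:5]([F:3])[CH2:7][SiH3:6])ccn1>>[F:3][SiH3:6].c1cc([CH:5]=[CH2:7])ccn1`

Each of the two reactions drawn here, read from left to right, is a four-centre beta-elimination of a 2-substituted ethylsilane.

The single change between the two structures is the place of the ring nitrogen: in the 2-pyridyl member C5 is attached to the ring carbon next to the nitrogen, and in the 4-pyridyl member to the ring carbon opposite the nitrogen. Each reactant is built on a two-carbon chain. C5 carries F3, one hydrogen and the pyridyl ring, and it is a stereocentre as drawn. C7 is a methylene carbon that links C5 to the silyl group through Si6. F3 and Si6 therefore stand on neighbouring carbons. The bonds that change are the same in both members: the Si6-F3 bond forms, and the Si6-C7 and C5-F3 bonds break. The C7-C5 bond rises to a double bond. The varied group stands directly on C5, an atom that loses its bond to F3. The ring nitrogen lies two bonds from C5 in the 2-pyridyl member and four bonds from C5 in the 4-pyridyl member, and it neither gains nor loses a bond. The products of each member are fluorosilane, made up of Si6, F3 and three hydrogens, and a vinylpyridine, whose vinyl group consists of C5 and C7 and keeps the ring position of the reactant.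

Every barrier below is an electronic energy at B3LYP-D3(BJ)/def2-SVP; the geometries come from the gas phase for both media; which barrier is the lower is said only for gaps over 1.0 kcal/mol; either member's barrier starts from the reactant at its lowest located minimum.

For the 2-pyridyl member the barrier in the gas phase is 34.8 kcal/mol, for the 4-pyridyl member it is 33.5 kcal/mol; the 4-pyridyl member's is the lower by 1.3 kcal/mol.

In a conductor-like polarizable continuum model of acetonitrile one finds a barrier of 30.3 kcal/mol for the 2-pyridyl member and of 30.7 kcal/mol for the 4-pyridyl member; the gap, 0.4 kcal/mol, is too close to call.

Between the gas phase and the conductor-like model of acetonitrile the two barriers move by -4.5 kcal/mol (the 2-pyridyl member) and -2.8 kcal/mol (the 4-pyridyl member); the gap, the 4-pyridyl member's barrier less the 2-pyridyl member's, goes from -1.3 kcal/mol to +0.4 kcal/mol: a move of 1.7 kcal/mol.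

With 176 pairs of 134 reactions of this class counted, a single barrier moves by a median of 2.8 kcal/mol, the gap of a pair by a median of 0.9 kcal/mol, signs left aside; eight of ten gaps stay within 2.2 kcal/mol; where the gap is called in the gas phase, in 144 pairs, the order holds in the conductor-like model of acetonitrile in 128, turns in 3 and is too close to call in 13; this pair is one of those counted.

With a further pair of the class in view, the gap in the conductor-like model of acetonitrile is estimated as the gap in the gas phase, plus or minus 2.2 kcal/mol in eight cases of ten; the barriers themselves move at least twice as far: 2.8 kcal/mol in the median against 0.9 kcal/mol; the 2.2 kcal/mol comes from the spread of the gaps' moves and says nothing of the error of the continuum model.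

Here the gap moves by 1.7 kcal/mol, which is within the allowance of 2.2 kcal/mol; the 4-pyridyl member has the lower barrier in the gas phase; in the conductor-like model of acetonitrile the two are too close to call.

How often such an estimate holds was counted on some computed cases of the class; for further cases it may hold less often.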